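Let us take one reaction apart, and you start with the drawing. Here it is: `C[N:4](C)C.C[CH:8](C)[F:6]>>C[N+:4](C)(C)[CH:8](C)C.[F-:6]`. On the left stand two neutral molecules. In one, N4 carries three methyl groups, so this nitrogen is bonded to three carbons. In the other, C8 carries two methyl groups, one hydrogen and F6, the lone fluorine of the molecule. On the right, N4 carries four carbon groups and a formal positive charge: its three methyl groups and C8, which still holds its two methyl groups and its hydrogen. F6 stands alone, with a formal negative charge. Now compare the two sides, atom by atom, and you can name what must happen. N4-C8 forms, and C8-F6 breaks. Two bonds change, and they meet at C8, the one atom that both of them share. Everything else on the drawing stays as it is.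

As drawn, from left to right, this step is a Menshutkin reaction (an amine with an alkyl halide).

Two matters are open, and the drawing alone leaves them open: where the transition state lies on the way, and how the two bond changes are timed against each other. For those you need the calculation, so here is what its numbers mean. Unless something else is named, an energy here is an electronic energy at B3LYP-D3(BJ)/ma-def2-SVP (with p functions on hydrogen) in a conductor-like polarizable continuum model of acetonitrile, and a barrier is counted from the complex of the two partners; the geometries were optimised in that medium too. Bond orders are Wiberg bond orders in the IAO basis.

Now walk the path from the reactant end, and keep your eye on N4-C8 and C8-F6 as you go. 5% into the stretch of the path in which the bonds change, the electronic energy at B3LYP-D3(BJ)/ma-def2-SVP (with p functions on hydrogen) in a conductor-like polarizable continuum model of acetonitrile stands at 9.7 kcal/mol above the complex of the two partners; N4-C8 is 2.64 Å long (bond order 0.04), C8-F6 is 1.57 Å long (0.71).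

Where does the transition state lie? The transition state lies at 48% of the stretch of the path in which the bonds change. How high does the path climb at that point? You get a barrier in electronic energy above the complex of the two partners at B3LYP-D3(BJ)/ma-def2-SVP (with p functions on hydrogen) in a conductor-like polarizable continuum model of acetonitrile that comes to 24.4 kcal/mol. Right beside it stands a barrier in electronic energy above the complex of the two partners at ωB97M-V/def2-TZVP//B3LYP-D3(BJ)/ma-def2-SVP (with p functions on hydrogen) in a conductor-like polarizable continuum model of acetonitrile that comes to 32.1 kcal/mol.

How far have the bond changes come at that point? Judged by how far the bond changes have come at the transition state, 52% on average (under 40% early, over 60% late), the transition state is central; the per cent of the stretch says where it lies on the way, which is another measure. Which of the two bonds has come further there? C8-F6 is further along than N4-C8 at the transition state. And do the two bonds change together or one after the other? Along the path N4-C8 lags behind C8-F6. The path runs in one stage.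

Now go on past the transition state. Look again at the atoms N4, C8 and F6. 76% into the stretch of the path in which the bonds change, the electronic energy at B3LYP-D3(BJ)/ma-def2-SVP (with p functions on hydrogen) in a conductor-like polarizable continuum model of acetonitrile stands at 18.0 kcal/mol above the complex of the two partners; N4-C8 is 1.95 Å long (bond order 0.62), C8-F6 is 2.35 Å long (0.08). At 76% of that stretch the path is not yet at its end: the energy there lies 22.8 kcal/mol above the minimum at the product end of the path. The calculation gives a reaction energy in electronic energy between the minima at the two ends of the path at B3LYP-D3(BJ)/ma-def2-SVP (with p functions on hydrogen) in a conductor-like polarizable continuum model of acetonitrile that comes to -4.8 kcal/mol.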